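`CC(=O)c1ccc([C:2](=O)[O:9]/[CH:1]=[CH:4]\[C:3](C)=[O:5])cc1>>CC(=O)c1ccc([C:2](=O)[O:5]/[C:3](C)=[CH:4]\[CH:1]=[O:9])cc1`

`C[C:3](=[O:5])/[CH:4]=[CH:1]\[O:9][C:2](=O)c1ccccn1>>C/[C:3]([O:5][C:2](=O)c1ccccn1)=[CH:4]/[CH:1]=[O:9]`

One class holds both reactions shown: taken from left to right as drawn, either one is a 1,5-shift of an acyl group between the two oxygens of an enol ester of a 1,3-dicarbonyl compound.

The 4-acetylphenyl member and the 2-pyridyl member share one reacting framework: the chain O5, C3, C4, C1, O9, with a methyl group on C3, and the acyl carbon C2, which bears a doubly bonded oxygen and an aromatic ring. On the left-hand side of each reaction stands an enol ester in which C2 is bonded to O9, O9 to the alkene carbon C1, and C1 by a double bond to C4. C4 is bonded to C3, the carbonyl carbon of a methyl ketone whose oxygen is O5. On the right-hand side stands the isomeric enol ester: C2 is bonded to O5, O5 to the alkene carbon C3, and C3 by a double bond to C4. C4 is bonded to C1, now an aldehyde carbon whose oxygen is O9.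

In both reactions, the right-hand side has the new bond O5-C2, and O9-C2 is lost. C3-C4 rises to a double bond, and C1-O9 rises to a double bond. O5-C3 drops to a single bond, and C4-C1 drops to a single bond.

The one group that is changed is the ring on C2: 4-acetylphenyl in the 4-acetylphenyl member, 2-pyridyl in the 2-pyridyl member. On each side of each reaction it sits directly on C2, an atom whose bonds change. In the 2-pyridyl group, the ring nitrogen is next to the ring carbon bonded to C2. In the 4-acetylphenyl group, the acetyl group stands further off, on the ring position opposite that carbon.

The same structures, those optimised at B3LYP-D3(BJ)/def2-SVP, are used at both levels; two reaction energies within 1.0 kcal/mol of each other are too close to call; otherwise the more negative one is named as the lower; right-hand side less left-hand side, taken between the reactant and the product, each at its lowest located minimum: that is either member's reaction energy; gas phase and electronic energy are common to the four reaction energies.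

The 4-acetylphenyl member has a reaction energy of 3.5 kcal/mol at B3LYP-D3(BJ)/def2-SVP, the 2-pyridyl member one of 3.9 kcal/mol, 0.4 kcal/mol from each other: no lower member is named.

At ωB97M-V/def2-TZVP the reaction energy of the 4-acetylphenyl member is 5.4 kcal/mol and that of the 2-pyridyl member 3.8 kcal/mol: a difference of 1.6 kcal/mol, and the 2-pyridyl member lies lower.

The difference, the 2-pyridyl member's reaction energy less the 4-acetylphenyl member's, is what a formal exchange would cost or give: the 2-pyridyl member's reaction forwards together with the 4-acetylphenyl member's backwards.

Putting ωB97M-V/def2-TZVP in place of B3LYP-D3(BJ)/def2-SVP shifts the 4-acetylphenyl member's reaction energy by +1.9 kcal/mol and the 2-pyridyl member's by -0.1 kcal/mol; that takes the difference from +0.4 kcal/mol to -1.6 kcal/mol: a change of 2.0 kcal/mol.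

In this class, where 310 pairs of 234 reactions are counted, 0.3 kcal/mol is the median size of a difference's change, 0.3 kcal/mol that of a reaction energy's shift; in eight pairs out of ten the change is 0.8 kcal/mol or less; a lower member can be named at B3LYP-D3(BJ)/def2-SVP in 83 pairs: at ωB97M-V/def2-TZVP the same member is lower in 56, the other in none, and the call is too close in 27; this pair is one of the pairs counted for the class.

Looking ahead to the next pair of this class, the difference at B3LYP-D3(BJ)/def2-SVP serves as the estimate at ωB97M-V/def2-TZVP, to within 0.8 kcal/mol eight times out of ten; the ranking is kept in 56 of 83 ranked pairs; here the difference is no steadier than a single reaction energy, whose median shift is 0.3 kcal/mol against 0.3 kcal/mol; the counts compare one setting with the other and give no verdict on either level.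

For this pair the rule is off by 2.0 kcal/mol, a miss outside the 0.8 kcal/mol that covers eight pairs in ten; and a ranking is possible at ωB97M-V/def2-TZVP (the 2-pyridyl member lower) but not at B3LYP-D3(BJ)/def2-SVP.

How often such an estimate holds was counted on some computed cases of the class; for further cases it may hold less often.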